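Which bonds have to be made and broken in `CCOC(=O)[C:9](COC/[CH:7]=[CH:8]/[CH:5]=[CH2:2])=[CH2:4]>>CCOC(=O)[C@:9]12COC[C@@H:7]1[CH:8]=[CH:5][CH2:2][CH2:4]2`, and are C2-C4 and C7-C9 the new ones?

The step drawn here, read from left to right, is an intramolecular Diels-Alder reaction.

The two new bonds on the product side are indeed C2-C4 and C7-C9. Nothing in the drawing comes apart into separate fragments: the old bonds between the reacting carbons change their order. C2-C5 drops to a single bond. C8-C7 drops to a single bond, and C4-C9 does too. C5-C8 rises to a double bond.

Now the molecules themselves. The reactant is a single open-chain ethyl ester. One end of it is a conjugated diene running C7, C8, C5, C2, with C2 as a methylene end. The other end holds the double bond C4-C9, with C4 as a methylene end and the ester group on C9. A link of three atoms joins C9 to C7: a methylene group, an ether oxygen and a second methylene group.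

The product is again a single molecule, now with two rings that share the bond C7-C9. One is a six-membered ring of carbons alone, made of C9, C7, C8, C5, C2 and C4, and C5-C8 is its one double bond. The other is a five-membered cyclic ether, closed by the three link atoms. At the ring fusion, C9 bears the ester group and C7 bears one hydrogen.

Everything here is at B3LYP-D3(BJ)/def2-SVP in the gas phase, the geometries and harmonic frequencies too; throughout this class one molecule becomes another; for both reaction energies the reactant side's energy is taken off the product side's: a difference between the reactant and the product, each at its lowest located minimum; each species counts as an ideal gas at 1 atm, 298.15 K.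

The correction of this step is +7.7 kcal/mol: its reaction energy is -28.5 kcal/mol in electronic energy and -20.8 kcal/mol in free energy.

This correction is made of +2.3 kcal/mol in zero-point energy and thermal enthalpy and +5.4 kcal/mol in the entropy term.

Whatever the class, over 14,077 computed steps in which one molecule becomes another, the largest with 26 non-hydrogen atoms, the middle one of the corrections is 0.0 kcal/mol; four in five stay between -1.7 kcal/mol and +2.8 kcal/mol; where no class is known, nothing is added to the electronic reaction energy; keep a margin of 2.8 kcal/mol.

In this one class 360 steps are counted: median correction +7.5 kcal/mol, four fifths of them between +6.3 kcal/mol and +9.1 kcal/mol; this step's own correction lies inside that range.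

The reaction energy in free energy of a further step of this class is estimated by its electronic reaction energy plus 7.5 kcal/mol, the margin being 1.6 kcal/mol (how far that range reaches from its median); such a margin covers the correction alone and says nothing of how accurate either reaction energy is.

On this step the coarser rule adds nothing: -28.5 kcal/mol against -20.8 kcal/mol computed, 7.7 kcal/mol apart, outside the coarser rule's margin of 2.8 kcal/mol.

The class's rule, worked likewise: -28.5 kcal/mol plus 7.5 kcal/mol gives -21.0 kcal/mol, 0.2 kcal/mol from the computed -20.8 kcal/mol, inside the class's margin of 1.6 kcal/mol; the nearer estimate is the class's.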